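`C[C:4]1=[N+:2]([O-:3])CCC1.C/[CH:7]=[CH:9]\C=O`

Begin with the ring of five atoms in which the bonds change: C4, N2, O3, C9 and C7. Here is the reaction as drawn, with those labels on it: `C[C:4]1=[N+:2]([O-:3])CCC1.C/[CH:7]=[CH:9]\C=O>>C[C@:4]12CCC[N:2]1[O:3][C@@H:9](C=O)[C@H:7]2C`. As drawn, from left to right, this step is a 1,3-dipolar cycloaddition of a nitrone to an alkene.

Now read the two partners off the drawing. In `C[C:4]1=[N+:2]([O-:3])CCC1`, C4 carries a methyl group and is double-bonded to N2. N2 bears the positive charge and carries O3, which bears the negative charge. C4 and N2 also belong to a ring of five atoms in that molecule, closed by three methylene groups. In `C/[CH:7]=[CH:9]\C=O`, C7 and C9 share the double bond, C7 carries a methyl group and C9 carries the formyl group, and these two groups stand cis.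

You can already find three links of the new ring in the drawing: C4-N2, N2-O3 and C7-C9. Two are missing, so C4-C7 forms and O3-C9 forms. C4-N2 drops to a single bond, and C7-C9 drops to a single bond. All of this you can read from the structures. The calculation supplies the rest, along a path through an endo transition state in which the formyl group is s-cis to the reacting C7-C9 double bond.

For the energies to come, unless something else is named, barriers are counted from the complex of the two partners and given in electronic energy, in the gas phase, at B3LYP-D3(BJ)/def2-SVP. For the bonds, the charges are IAO charges and the bond orders are of Wiberg's kind, in the IAO basis.

Take C4-C7 and O3-C9: the point at 26% of the stretch of the path in which the bonds change has an electronic energy at B3LYP-D3(BJ)/def2-SVP in the gas phase of 12.1 kcal/mol above the complex of the two partners, with 2.35 Å for C4-C7 (bond order 0.19), 2.36 Å for O3-C9 (0.12).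

Where does the transition state lie? The transition state is reached at 51% of the stretch of the path in which the bonds change.

How high is the climb? The calculation gives an 18.4 kcal/mol barrier at B3LYP-D3(BJ)/def2-SVP in the gas phase, in electronic energy, above the complex of the two partners. The second level puts it at a 22.0 kcal/mol barrier at ωB97M-V/def2-TZVP//B3LYP-D3(BJ)/def2-SVP in the gas phase, in electronic energy, above the complex of the two partners.

Which of the two new bonds has come further at the transition state? At the transition state, C4-C7 is further along than O3-C9.

Do the two bonds change together or one after the other? Along the path C4-C7 changes before O3-C9. Bond by bond, C4-C7 reaches half of its change at 47% of the stretch of the path in which the bonds change, and O3-C9 reaches half of its change at 67% of that stretch. The path runs in one stage.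

Now take C4-C7 and O3-C9 again: the point at 75% of the stretch of the path in which the bonds change has an electronic energy at B3LYP-D3(BJ)/def2-SVP in the gas phase of 12.6 kcal/mol above the complex of the two partners, with 1.68 Å for C4-C7 (bond order 0.83), 1.90 Å for O3-C9 (0.57). The path goes on beyond the point at 75% of that stretch: the energy there is still 16.5 kcal/mol above the minimum at the product end of the path. The calculation finds a -3.9 kcal/mol reaction energy at B3LYP-D3(BJ)/def2-SVP in the gas phase, in electronic energy, between the minima at the two ends of the path. B3LYP-D3(BJ)/def2-SVP puts this step's reaction energy too high: on the same geometries ωB97M-V/def2-TZVP gives -13.1 kcal/mol.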